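Which bonds change in `C[NH:9]C.N#[C:8][CH:1](N)N>>N[CH2:1]N.C[N:9](C)[C:8]#N`, and how high is the barrier of that step? C1 carries two amino groups, one hydrogen and the cyano group, whose carbon is C8; N9 carries two methyl groups and H9, its only hydrogen. This step is classed by the bonds that change in it: a carbon-hydrogen bond forms, a carbon-nitrogen bond forms, a carbon-carbon bond breaks and a hydrogen-nitrogen bond breaks; the other members are steps that start from two molecules, taken from a public data set and computed anew, that share this pattern. Of a structure only the changing bonds, and which of them have an atom in common, decide on membership; 10 non-hydrogen atoms is the largest member's size. The two reactants are dimethylamine, a neutral secondary amine, and diaminoacetonitrile, a neutral nitrile in which C1 is the carbon next to the cyano group. Each amino group on C1 is unsubstituted and bears two hydrogens. C8 is joined to its nitrogen by a triple bond and to C1 by a single bond. Four atoms take part in the change: C1 and C8 start out bonded to each other in one molecule, N9 and H9 in the other. C1-C8 breaks and N9-H9 breaks, while C1-H9 forms and C8-N9 forms. At the saddle point the reacting atoms form a ring of four atoms, which runs C1, H9, N9, C8. What is new in the products is a second hydrogen on C1, which gives methanediamine, and a cyano group on N9, which gives dimethylcyanamide. On geometries from B3LYP-D3(BJ)/def2-SVP throughout: electronic energies in the gas phase, with barriers from the separated molecules. From B3LYP/def2-SVP to B3LYP-D3(BJ)/def2-SVP this step's barrier goes from 83.5 kcal/mol to 76.8 kcal/mol: by -6.7 kcal/mol. That move has a median of -6.2 kcal/mol in its class (90 steps computed alike) and runs from -7.7 kcal/mol to -4.5 kcal/mol in eight of ten: this step lies inside that span. For a next step computed alike expect the barrier at B3LYP-D3(BJ)/def2-SVP within 1.7 kcal/mol of its barrier at B3LYP/def2-SVP plus the class's median: of the steps counted, eight of ten or more bear that out. With nothing added this step's barriers at B3LYP/def2-SVP and at B3LYP-D3(BJ)/def2-SVP lie 6.7 kcal/mol apart; adding the median gives 77.3 kcal/mol and leaves 0.5 kcal/mol: within the allowance. This step belongs to the 90 steps counted.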